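`O=[N+]([O-])c1ccc([C:6](/[CH:7]=[CH:8]\[CH3:4])=[O:9])cc1>>O=[N+]([O-])c1ccc(/[C:6](=[CH:7]/[CH:8]=[CH2:4])[OH:9])cc1`

`FC(F)(F)c1cccc([C:6](/[CH:7]=[CH:8]\[CH3:4])=[O:9])c1>>FC(F)(F)c1cccc(/[C:6](=[CH:7]/[CH:8]=[CH2:4])[OH:9])c1`

The two reactions shown share their class: either one, taken from left to right as drawn, is a [1,5] sigmatropic shift of hydrogen from a methyl group, cis to the carbonyl group, to the oxygen of an enone or enal, giving a dienol.

Same in both: the labelled chain and what happens to it. On the left of each stands a ketone, with O9 on the carbonyl carbon C6, then C7 and C8 joined by a double bond, then the methyl carbon C4, which carries H4. On the right of each stands a dienol, with a hydroxyl group on C6 and a terminal methylene at C4. H4-O9 is the new bond, and H4-C4 is lost. Reading the two drawings bond by bond, C4-C8 rises to a double bond and C7-C6 rises to a double bond, while C8-C7 drops to a single bond and C6-O9 drops to a single bond.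

The one thing changed from member to member is the aryl group on C6. In the 4-nitrophenyl member the ring has a nitro group on the ring carbon opposite the one bonded to C6. In the 3-(trifluoromethyl)phenyl member the ring has a trifluoromethyl group, with one ring carbon between its own ring carbon and the one bonded to C6. On both sides of each reaction the ring stands directly on C6, one of the atoms whose bonds change. The nitro group and the trifluoromethyl group stand further off, out on the ring.

Structures are not part of the comparison: reactants and products are the gas-phase ones in both media; which member has the lower, that is the more negative, reaction energy is said only for differences above 1.0 kcal/mol; the four reaction energies are electronic energies, computed at B3LYP-D3(BJ)/def2-SVP; both reaction energies are defined alike: the difference between the reactant and the product, each at its lowest located minimum, with the left-hand side subtracted.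

The reaction energies in the gas phase are 8.4 kcal/mol (the 4-nitrophenyl member) and 9.5 kcal/mol (the 3-(trifluoromethyl)phenyl member); the difference comes to 1.1 kcal/mol, and the lower value belongs to the 4-nitrophenyl member.

In a conductor-like polarizable continuum model of toluene, 7.5 kcal/mol is computed as the reaction energy of the 4-nitrophenyl member, 8.8 kcal/mol as that of the 3-(trifluoromethyl)phenyl member: a difference of 1.3 kcal/mol, and the 4-nitrophenyl member lies lower.

Subtracting the 4-nitrophenyl member's reaction energy from the 3-(trifluoromethyl)phenyl member's gives the energy of a formal exchange: the 3-(trifluoromethyl)phenyl member's reaction forwards, the 4-nitrophenyl member's backwards.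

From the gas phase to the conductor-like model of toluene, -0.9 kcal/mol is the shift of the 4-nitrophenyl member's reaction energy and -0.7 kcal/mol that of the 3-(trifluoromethyl)phenyl member's; the difference reads +1.1 kcal/mol in the gas phase and +1.3 kcal/mol in the conductor-like model of toluene and so changes by 0.2 kcal/mol.

From 120 reactions of this class 148 pairs were formed and counted: 0.2 kcal/mol is the median size of a difference's change, 0.5 kcal/mol that of a reaction energy's shift; in eight pairs out of ten the change is 0.4 kcal/mol or less; ranking is possible in the gas phase for 89 pairs: in the conductor-like model of toluene the ranking comes out the same in 86, opposite in none, too close to call in 3; this pair is one of the pairs counted for the class.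

If a further pair from the class is to be judged, no correction is applied: the difference in the gas phase is taken over in the conductor-like model of toluene, and eight times out of ten that misses by 0.4 kcal/mol or less; of the 89 ranked pairs the ranking survives in 86; one reaction energy alone shifts by 0.5 kcal/mol in the median, at least double the 0.2 kcal/mol of a difference; whether the continuum model is right in itself, these counts do not say.

This pair: a change of 0.2 kcal/mol in the difference, within the 0.4 kcal/mol that covers eight pairs in ten; the 4-nitrophenyl member stays the lower member, in the gas phase and in the conductor-like model of toluene.

How often such an estimate holds was counted on some computed cases of the class; for further cases it may hold less often.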